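`C[N:9]=[O:3].O=[C:4](O)[NH2:5]`

Today's case turns on a ring, so let us begin there. At the transition state the reacting atoms N9, O3, C4 and N5 form a ring of four atoms. You can trace it in the labelled structures. One partner is `C[N:9]=[O:3]`, where N9 carries a methyl group and is joined to O3 by a double bond. The other is `O=[C:4](O)[NH2:5]`, where C4 holds a carbonyl oxygen, a hydroxyl group and the amino nitrogen N5. The product is `C[N:9]([O:3][C:4](=O)O)[NH2:5]`.

What has to happen to the bonds? Read it off the drawings. N9-N5 forms. C4-O3 forms. C4-N5 breaks. N9-O3 drops to a single bond. The amino group leaves its carbon and ends on N9, while the carboxyl carbon ends on O3.

That leaves you with three things to ask. Where on the path does the transition state lie? How far has each of the changing bonds come there? And how high is the barrier?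

Two conventions come in here, because we are about to read bond orders and energies. On the bonds, by bond order is meant the Wiberg bond order in the IAO basis. On the energies, energies are given in electronic energy at B3LYP-D3(BJ)/def2-SVP in the gas phase, unless something else is named, and a barrier is counted from the complex of the two partners.

Now walk along the path from the reactant end. Where do you stop to look? At the top of the profile, with your eye on the two contacts that close the ring and on the bond between the carboxyl carbon and the amino nitrogen. There, 35% into the stretch of the path in which the bonds change, the electronic energy at B3LYP-D3(BJ)/def2-SVP in the gas phase stands at 61.7 kcal/mol above the complex of the two partners; N9-N5 is 1.65 Å long (bond order 0.74), C4-O3 is 1.94 Å long (0.30), C4-N5 is 1.54 Å long (0.79).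

Is that the saddle point itself? Yes: the transition state lies at 35% of the stretch of the path in which the bonds change. And as a verdict on its position, judged by how far the bond changes have come, the transition state is central.

Which of the two new bonds has come further at that point? The computed bond orders speak to it: at the transition state, N9-N5 is further along than C4-O3. What of the bond that has to go? Here at the transition state, C4-N5 is less advanced than N9-N5.

Do you meet a resting place anywhere between the two ends? The profile settles that: along the path the bonds change in one stage.

Now the height. For the climb to the four-membered ring the calculation finds a barrier in electronic energy above the complex of the two partners at B3LYP-D3(BJ)/def2-SVP in the gas phase that comes to 61.7 kcal/mol. Energies taken on the same geometries with the second method yield a barrier in electronic energy above the complex of the two partners at ωB97M-V/def2-TZVP//B3LYP-D3(BJ)/def2-SVP in the gas phase that comes to 60.2 kcal/mol.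

One stop remains, the product end of the path. Look again at the same three pairs of atoms, and see where the amino nitrogen now stands with respect to C4 and to N9: 100% into the stretch of the path in which the bonds change, the electronic energy at B3LYP-D3(BJ)/def2-SVP in the gas phase stands at 20.9 kcal/mol above the complex of the two partners; N9-N5 is 1.36 Å long (bond order 1.14), C4-O3 is 1.35 Å long (1.02), C4-N5 is 2.46 Å long (0.02).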